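Look at the two molecules on the board, `Cc1ccc([C:5](=[O:1])[SiH3:7])cc1` and `CC(C)(C)[C:5](=[O:1])[SiH3:7]`. What sits on the reacting atoms? In both, a carbonyl carbon, C5, is double-bonded to O1 and singly bonded to the silyl silicon, Si7. The third group on C5 is the one change: a 4-methylphenyl ring in one molecule, a tert-butyl group in the other. That places the variation directly on a reacting atom. What has to happen? Silicon moves from carbon to oxygen, as `Cc1ccc([C:5](=[O:1])[SiH3:7])cc1>>Cc1ccc([C:5][O:1][SiH3:7])cc1` shows for the first molecule: Si7-O1 forms, Si7-C5 breaks, and C5-O1 drops to a single bond. C5 ends with two bonds, one to its group and one to O1.

Now, what would you expect from the structures alone? The forecaster pictured a carbene-like C5 at the transition state. It reasoned that an aryl ring could spread this character into its pi system and that the para-methyl group would help. The forecaster expected the tert-butyl group to offer only weak support, with no conjugation to C5. It thought that this group would press on the silyl group in the reactant, and that easing this pressure would take something off the tert-butyl barrier. The forecaster judged that the effect of the ring would outweigh this relief. The forecaster concluded that the 4-methylphenyl member would have the lower barrier, and it judged the size of the gap.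

The level is ωB97M-V/def2-TZVP//B3LYP-D3(BJ)/def2-SVP in the gas phase and the energies are given in electronic energy, unless something else is named; a barrier is counted from the reactant at its lowest located minimum. The blind forecast that the 4-methylphenyl member would have the lower barrier holds: the barrier in electronic energy above the reactant at its lowest located minimum at ωB97M-V/def2-TZVP//B3LYP-D3(BJ)/def2-SVP in the gas phase for the 4-methylphenyl member, 27.9 kcal/mol, is lower than that for the tert-butyl member, 30.2 kcal/mol. On the width of the gap, the blind forecast of 3.0 kcal/mol for the gap by which the 4-methylphenyl member would lie below the other, both barriers taken in electronic energy above the reactant at its lowest located minimum at ωB97M-V/def2-TZVP//B3LYP-D3(BJ)/def2-SVP in the gas phase, came out 0.7 kcal/mol too large, which counts as a hit. How wide is it, then? The barrier in electronic energy above the reactant at its lowest located minimum at ωB97M-V/def2-TZVP//B3LYP-D3(BJ)/def2-SVP in the gas phase of the 4-methylphenyl member lies 2.3 kcal/mol below that of the tert-butyl member.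

Now go to the transition states, one bond at a time. The group stands on C5. The next bond to ask about is Si7-C5. Si7-C5 at the transition state of the tert-butyl member, 2.10 Å, is longer than that bond at the transition state of the 4-methylphenyl member, 2.06 Å. Now take Si7-O1, the bond that forms. With both distances side by side, the optimised structures have lengths of 1.81 Å for Si7-O1 and 2.06 Å for Si7-C5 at the transition state of the 4-methylphenyl member and lengths of 1.80 Å for Si7-O1 and 2.10 Å for Si7-C5 at the transition state of the tert-butyl member.

How far has each bond come? Bond orders are Wiberg bond orders in the IAO basis, at B3LYP-D3(BJ)/def2-SVP. The two members are about the same in the Si7-O1 distance, the share of its change in bond order that Si7-O1 has made and the share of its change in bond order that Si7-C5 has made, all at the transition state.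

Where does the step end? The reaction energy in electronic energy between the separate, relaxed molecules of the two sides at ωB97M-V/def2-TZVP//B3LYP-D3(BJ)/def2-SVP in the gas phase for the 4-methylphenyl member, 26.0 kcal/mol, is lower than that for the tert-butyl member, 28.9 kcal/mol.

One last look at the two barriers. The barrier in electronic energy above the reactant at its lowest located minimum at B3LYP-D3(BJ)/def2-SVP in the gas phase for the 4-methylphenyl member, 34.6 kcal/mol, is lower than that for the tert-butyl member, 37.7 kcal/mol.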